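`F[C:3]1=[C:9](c2ccc(Cl)cc2)[O:2][C:1](=[O:5])[C:6]1=[O:8]`

O2-C1 and C1-C6 are the two bonds that break in `F[C:3]1=[C:9](c2ccc(Cl)cc2)[O:2][C:1](=[O:5])[C:6]1=[O:8]>>[O+:5]#[C-:1].F[C:3]([C:9](c1ccc(Cl)cc1)=[O:2])=[C:6]=[O:8]`. The step drawn here, read from left to right, is a loss of carbon monoxide from a furan-2,3-dione to an alpha-oxoketene.

The ring has five atoms: O2, C1, C6, C3 and C9. C1 carries O5 and leaves the ring with it as carbon monoxide, and C1-O5 rises to a triple bond. C3 bears the fluorine and C9 bears the para-chlorophenyl group. O2 stays on C9, and O2-C9 rises to a double bond. C3-C9 drops to a single bond. C6-C3 rises to a double bond, which gives the ketene end with O8.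

What does it cost to get that carbonyl out of the ring? How high is the saddle point, and does the figure change with the kind of energy I quote? From where should I count it? And where does the step end up?

The ground rules come before any figure: unless something else is named, an energy here is an electronic energy at ωB97M-V/def2-TZVP on geometries from B3LYP-D3(BJ)/def2-SVP in the gas phase and a barrier is counted from the reactant at its lowest located minimum. For this step the calculation finds a barrier of 33.2 kcal/mol in electronic energy above the reactant at its lowest located minimum at ωB97M-V/def2-TZVP//B3LYP-D3(BJ)/def2-SVP in the gas phase. That is the bare electronic figure, and everything else gets placed beside it.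

Zero-point energy is the vibrational energy that a molecule keeps even in its lowest state. Bringing it in, the climb comes out as a barrier of 30.0 kcal/mol in electronic energy with zero-point energy above the reactant at its lowest located minimum at ωB97M-V/def2-TZVP//B3LYP-D3(BJ)/def2-SVP in the gas phase. Enthalpy is the next term, with a barrier of 30.9 kcal/mol in enthalpy above the reactant at its lowest located minimum at ωB97M-V/def2-TZVP//B3LYP-D3(BJ)/def2-SVP in the gas phase. Free energy then gives a barrier of 28.4 kcal/mol in free energy (harmonic, 1 atm) above the reactant at its lowest located minimum at ωB97M-V/def2-TZVP//B3LYP-D3(BJ)/def2-SVP in the gas phase. With the other standard state, the entry is a barrier of 28.4 kcal/mol in free energy (harmonic, 1 M) above the reactant at its lowest located minimum at ωB97M-V/def2-TZVP//B3LYP-D3(BJ)/def2-SVP in the gas phase. Treating the low modes separately, the calculation arrives at a barrier of 29.0 kcal/mol in free energy (low modes after Grimme, 1 atm) above the reactant at its lowest located minimum at ωB97M-V/def2-TZVP//B3LYP-D3(BJ)/def2-SVP in the gas phase. The other standard state once again goes with a barrier of 29.0 kcal/mol in free energy (low modes after Grimme, 1 M) above the reactant at its lowest located minimum at ωB97M-V/def2-TZVP//B3LYP-D3(BJ)/def2-SVP in the gas phase.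

Now the starting point of the count. So far the zero has been the reactant at its lowest located minimum, but the path also has a start of its own. The saddle point then has a barrier of 33.2 kcal/mol in electronic energy above the minimum at the reactant end of the path at ωB97M-V/def2-TZVP//B3LYP-D3(BJ)/def2-SVP in the gas phase.

Last comes where the step leads. This step has a reaction energy of 21.2 kcal/mol in electronic energy between the minima at the two ends of the path at ωB97M-V/def2-TZVP//B3LYP-D3(BJ)/def2-SVP in the gas phase. The path also carries a reaction energy of 28.1 kcal/mol in electronic energy between the minima at the two ends of the path at B3LYP-D3(BJ)/def2-SVP in the gas phase.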